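`C[C@:6]12[C@@H](C3CC3)[C@H]([N+](=O)[O-])[C@H:5]([N:7]=[N:9]1)[N:3]=[N:2]2`

C6 of the reactant `C[C@:6]12[C@@H](C3CC3)[C@H]([N+](=O)[O-])[C@H:5]([N:7]=[N:9]1)[N:3]=[N:2]2` carries a methyl group, and C5 carries a hydrogen. The ring neighbour of C6 bears a cyclopropyl group, the ring neighbour of C5 bears a nitro group, and these two neighbours are bonded to each other. The nitro group has the drawn positive charge on its nitrogen and a negative charge on one oxygen, which leaves the molecule neutral overall.

What links C6 and C5? Three bridges of two atoms each run between these bridgehead carbons. One is the doubly bonded pair N2 and N3, one is the doubly bonded pair N7 and N9, and one is the pair of substituted carbons. C6 is bonded to N2 and N9, while C5 is bonded to N3 and N7. Any two of the bridges make a six-membered ring.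

What is drawn to happen? The reaction is `C[C@:6]12[C@@H](C3CC3)[C@H]([N+](=O)[O-])[C@H:5]([N:7]=[N:9]1)[N:3]=[N:2]2>>C[C:6]1=[N:9][N:7]=[CH:5][C@@H]([N+](=O)[O-])[C@@H]1C1CC1.[N:3]#[N:2]`.

The step drawn here, read from left to right, is a retro-Diels-Alder loss of dinitrogen from the bicyclic adduct of an azine and an alkene.

Which bonds break? Two do: C6-N2 and N3-C5. These breaks free N2 and N3 as dinitrogen, `[N:3]#[N:2]`, in which N2-N3 rises to a triple bond.

What is new in the organic product, `C[C:6]1=[N:9][N:7]=[CH:5][C@@H]([N+](=O)[O-])[C@@H]1C1CC1`? It has one six-membered ring and no bridge. C6-N9 rises to a double bond, C5-N7 rises to a double bond, and N7-N9 drops to a single bond. C6 now bears three neighbours, its methyl group among them, and C5 bears three, its hydrogen among them.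

Electronic energies in the gas phase, barriers from the reactant at its lowest located minimum; both levels on geometries from B3LYP-D3(BJ)/def2-SVP.

Between M06-2X/def2-TZVP and ωB97M-V/def2-TZVP this step's barrier moves by +1.2 kcal/mol: from 10.7 kcal/mol to 11.9 kcal/mol.

Over 376 steps of the class, computed alike, that change has a median of +1.3 kcal/mol; its middle eight tenths run from +1.2 kcal/mol to +1.5 kcal/mol: this step lies at the lower edge of that span.

A next step of this class computed alike: its barrier at M06-2X/def2-TZVP plus the class's median, give or take 0.2 kcal/mol, is what to expect at ωB97M-V/def2-TZVP: it held in eight of ten or more of these steps.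

With nothing added this step's barrier at M06-2X/def2-TZVP lies 1.2 kcal/mol from the one at ωB97M-V/def2-TZVP; the class's median brings it to 12.0 kcal/mol, which is 0.1 kcal/mol off: within the allowance.

This step is not among the 376 steps counted.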